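Start with what the forecaster could see, and what it could not. It had the two drawn molecules, the list of bonds that change, the level of theory and the medium. It had no number from any calculation. You are in the same position for the next few minutes, so look at the structures with me.

Partner A is `[CH2:9]=[CH:8][C:4](=[CH2:7])C1CC1`, which bears C4, C7, C8 and C9, and partner B is `[CH2:3]=[CH:1][N+](=O)[O-]`, which bears C1 and C3. In partner A, C7 is joined to C4, C4 to C8 and C8 to C9, and C4 also carries the cyclopropyl ring. In partner B, C1 carries the nitro group and C3 is a plain methylene end. What has to happen? C9-C3 forms and C7-C1 forms, so a six-membered ring closes, giving `O=[N+]([O-])[C@@H:1]1[CH2:3][CH2:9][CH:8]=[C:4](C2CC2)[CH2:7]1`. In the drawing C8-C4 rises to a double bond. C9-C8 drops to a single bond, and C4-C7 and C3-C1 do likewise.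

Now the reasoning. The forecaster reasoned that the nitro group pulls down the empty orbital of the alkene, and that the cyclopropyl group pushes up the filled orbital of the diene. It reasoned that the accepting character of the alkene gathers on C3, so that C9-C3 should be the shorter of the two new bonds at the saddle point. The bond C7-C1 was expected to stay long, because the forecaster thought it electronically the weaker pairing. The forecaster argued that a reaction releasing so much energy, driven by a polarized interaction, should reach its saddle point early. On the barrier, the forecaster judged that the orbital match should keep it moderate, but that this regiochemistry would not be the best pairing of orbital coefficients.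

That is the whole forecast. What does the calculation say about the geometry? The reacting atoms form a ring of six atoms at the saddle point, in the endo arrangement, and the optimised structure has C9-C3 at 2.14 Å at the transition state. The forecast of 2.15 Å for C9-C3 is 0.01 Å longer than the calculated value and counts as a hit. Turn to the other new bond, and you find C7-C1 at 2.45 Å. For this distance, the forecast of 2.50 Å for C7-C1 is 0.05 Å longer than the calculated value and counts as a hit.

How far along are these two bonds? You need a convention here: bond orders are Wiberg bond orders in the IAO basis and charges are IAO charges, at B3LYP-D3(BJ)/def2-SVP. By that count, C9-C3 has covered 40% of the way to its product bond order at the transition state, and C7-C1 has covered 24% of the way to its product bond order. On average the two forming bonds stand at 32% of their change in bond order. As to where the saddle point lies on the path, the blind forecast that the transition state would be early holds: the saddle point is early.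

Which orbitals face each other? In the computed orbital energies, the gap from the HOMO of partner A to the LUMO of partner B at B3LYP-D3(BJ)/def2-SVP, 3.7 eV, is smaller than the gap from the HOMO of partner B to the LUMO of partner A at B3LYP-D3(BJ)/def2-SVP, 7.4 eV.

Only the energy is left, and it too needs a convention: barriers are counted from the separated molecules; unless something else is named they are given in electronic energy with zero-point energy, in the gas phase, at ωB97M-V/def2-TZVP//B3LYP-D3(BJ)/def2-SVP. What lies at the end of the path? The product side shows a reaction energy of -46.4 kcal/mol in electronic energy with zero-point energy between the separate, relaxed molecules of the two sides at ωB97M-V/def2-TZVP//B3LYP-D3(BJ)/def2-SVP in the gas phase. How high is the climb on the way there? The saddle point stands for a 15.8 kcal/mol barrier in electronic energy with zero-point energy above the separated molecules at ωB97M-V/def2-TZVP//B3LYP-D3(BJ)/def2-SVP in the gas phase. The blind forecast of 16.0 kcal/mol for the barrier in electronic energy with zero-point energy above the separated molecules at ωB97M-V/def2-TZVP//B3LYP-D3(BJ)/def2-SVP in the gas phase lies 0.2 kcal/mol over the calculated value and counts as a hit.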